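Start with what sits on and next to the reacting atoms in `O=c1o[cH:8][c:9](-c2ccccc2)[cH:7][cH:3]1.FC(F)(F)[C:1]#[CH:6]>>O=C1O[C@@H:8]2[C:9](c3ccccc3)=[CH:7][C@H:3]1[C:1](C(F)(F)F)=[CH:6]2`. The step drawn here, read from left to right, is a Diels-Alder reaction of a 2-pyrone with an alkyne.

In the pyrone `O=c1[cH:3][cH:7][c:9](-c2ccccc2)[cH:8]o1`, the four ring carbons in play run in the order C3, C7, C9, C8. C3 carries one hydrogen and is bonded to the carbonyl carbon of the ring. C8 also carries one hydrogen and is bonded to the ring oxygen, so both end carbons of this chain sit right beside the ester link that closes the six-membered ring. C9, the neighbour of C8, bears the phenyl group. C7, between C3 and C9, carries one hydrogen. In the alkyne `[CH:6]#[C:1]C(F)(F)F`, C1 bears the trifluoromethyl group and C6 is the terminal carbon with its hydrogen.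

Two bonds form: C3-C1 and C8-C6. So the alkyne carbon with the trifluoromethyl group joins the ring carbon beside the carbonyl carbon, and the terminal alkyne carbon joins the ring carbon beside the ring oxygen. C1-C6, a triple bond in the alkyne, is a double bond in the product. Read with double bonds at C3-C7 and C9-C8, the pyrone changes as follows: C3-C7 drops to a single bond, C9-C8 drops to a single bond, and C7-C9 rises to a double bond.

What is new in the product `O=C1O[C@H:8]2[CH:6]=[C:1](C(F)(F)F)[C@@H:3]1[CH:7]=[C:9]2c1ccccc1` is the bridged skeleton: C3 and C8 are now bridgeheads, each a stereocentre with one hydrogen, linked by three two-atom bridges, one of them the ester link.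

Gas phase, electronic energies, barriers from the separated molecules; the geometries come from B3LYP-D3(BJ)/def2-SVP. This step's barrier is 24.1 kcal/mol at B3LYP/def2-SVP and 14.9 kcal/mol at B3LYP-D3(BJ)/def2-SVP: it moves by -9.2 kcal/mol. That move has a median of -10.0 kcal/mol in its class (77 steps computed alike) and runs from -11.0 kcal/mol to -8.9 kcal/mol in eight of ten: this step lies inside that span. In eight of ten or more of these steps the class's median, added to the barrier at B3LYP/def2-SVP, gave the barrier at B3LYP-D3(BJ)/def2-SVP to within 1.1 kcal/mol: on a next step of the class computed alike allow for that much. For this step the sum is 14.1 kcal/mol and the barrier at B3LYP-D3(BJ)/def2-SVP 14.9 kcal/mol: 0.8 kcal/mol apart, within the allowance; taken as it is, the barrier at B3LYP/def2-SVP misses that at B3LYP-D3(BJ)/def2-SVP by 9.2 kcal/mol; this step is itself among the 77 steps counted.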